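The bonds to name in `CC(C)(C)[C@H:1]1[C:7](C)=[CH:6][C:2]1=O>>CC(C)(C)/[CH:1]=[C:7](/C)[CH:6]=[C:2]=O` are few. C2-C1 breaks, and no bond forms between two atoms that were unconnected. C1, C2, C6 and C7 make up the four-membered ring of the reactant, with the carbonyl oxygen on C2, the tert-butyl group on C1 and the methyl group on C7. Along with the break, C2-C6 rises to a double bond, C7-C1 rises to a double bond, and C6-C7 drops to a single bond. The oxygen stays on C2, and the open chain ends in a carbon-carbon-oxygen unit with two adjacent double bonds.

As drawn, from left to right, this step is an electrocyclic ring opening of a cyclobutenone to a vinylketene.

How high is the saddle point of this opening, and how much does that figure depend on the level of theory? The saddle point and the minima on both sides were optimised at B3LYP-D3(BJ)/def2-SVP. Unless the sentence names something else, read every energy as electronic energy at B3LYP-D3(BJ)/def2-SVP in the gas phase and every barrier as measured from the reactant at its lowest located minimum. On these optimised structures, the calculation arrives at a 31.5 kcal/mol barrier above the reactant at its lowest located minimum, in electronic energy at B3LYP-D3(BJ)/def2-SVP in the gas phase.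

What do other levels give for the same saddle point? Each of the two further levels is a single point on those structures. With the basis set changed, the result is a 29.8 kcal/mol barrier above the reactant at its lowest located minimum, in electronic energy at B3LYP-D3(BJ)/def2-TZVP//B3LYP-D3(BJ)/def2-SVP in the gas phase. With a different functional on that basis set, the result is a 33.6 kcal/mol barrier above the reactant at its lowest located minimum, in electronic energy at M06-2X/def2-TZVP//B3LYP-D3(BJ)/def2-SVP in the gas phase.

And where does the open chain lie relative to the ring? The level of the optimisation places the two at a reaction energy of 2.7 kcal/mol between the reactant and the product, each at its lowest located minimum, in electronic energy at B3LYP-D3(BJ)/def2-SVP in the gas phase. The first single point comes out with a reaction energy of -0.5 kcal/mol between the reactant and the product, each at its lowest located minimum, in electronic energy at B3LYP-D3(BJ)/def2-TZVP//B3LYP-D3(BJ)/def2-SVP in the gas phase. The second comes out with a reaction energy of 1.9 kcal/mol between the reactant and the product, each at its lowest located minimum, in electronic energy at M06-2X/def2-TZVP//B3LYP-D3(BJ)/def2-SVP in the gas phase.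

How large is each shift in the barrier, then, against the level of the optimisation? Taking the single points in the same sequence, set against B3LYP-D3(BJ)/def2-SVP, B3LYP-D3(BJ)/def2-TZVP//B3LYP-D3(BJ)/def2-SVP lowers the barrier, counted from the reactant at its lowest located minimum, by 1.7 kcal/mol; both barriers are in electronic energy in the gas phase. For the second single point, set against B3LYP-D3(BJ)/def2-SVP, M06-2X/def2-TZVP//B3LYP-D3(BJ)/def2-SVP raises the barrier, counted from the reactant at its lowest located minimum, by 2.1 kcal/mol; both barriers are in electronic energy in the gas phase.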